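The reactant side as drawn is one open chain: a methyl- and hydroxyl-bearing carbon doubly bonded to nitrogen, a second nitrogen carrying hydrogen, then two methylene groups ending in a hydroxyl group. The labelled reaction is `C/[C:9](O)=[N:3]\[NH:5][CH2:1][CH2:8]O>>C[C@@:9](O)(/[N:3]=[NH+:5]\[CH2-:1])[CH2:8]O`. In the drawing C8-C9 forms and C8-C1 breaks, and the reacting atoms make a ring of five at the transition state.

The IAO charges on the labelled atoms, at B3LYP-D3(BJ)/def2-SVP, in e, each at the reactant end of the path, at the transition state and at the product end: C1 -0.15, -0.24, -0.33; C8 -0.04, -0.15, -0.04; C9 0.37, 0.29, 0.30; N3 -0.32, -0.34, -0.37; N5 -0.32, -0.07, 0.04. C8 is the methylene carbon that bears the terminal hydroxyl group, and at the transition state C8 is more negative than at the reactant end of the path, by 0.11 e, and than at the product end, by 0.11 e. N5 is the nitrogen that carries hydrogen, placed between N3 and the methylene carbon C1; on the way to the transition state N5 has become more positive by 0.25 e: the largest such shift among the labelled atoms.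

Once more in the order reactant end of the path, transition state, product end, the bonds that change have these Wiberg orders (IAO basis, at B3LYP-D3(BJ)/def2-SVP): C8-C9 0.00, 0.42, 0.94; C8-C1 0.98, 0.36, 0.02; C1-N5 1.00, 1.35, 1.47; C9-N3 1.74, 1.35, 1.01; N5-N3 1.00, 1.19, 1.36. The hydroxymethyl carbon C8 is the atom common to the two bonds drawn as made and unmade, and among the bonds that form or break the one furthest along at the transition state is C8-C1, which breaks, at 64% of its change in bond order; the one least far along is C8-C9, which forms, at 45%. The transition state has a single imaginary frequency of 577i cm-1; of the stretching of the two forming and breaking bonds in that mode C8-C9 makes up the largest share, 54%. The Wiberg orders of an atom's own changing bonds, summed at the reactant end of the path, then at the transition state, then at the product end: C8 (C8-C9 and C8-C1): 0.98, 0.78, 0.96, with its lowest value at the transition state; N5 (C1-N5 and N5-N3): 2.00, 2.54, 2.83, with a value at the transition state that is neither its lowest nor its highest by as much as 0.10. Of every 100 labelled atoms, in the steps computed for this set as this one was, that have two or more changing bonds and are more negative at the transition state than at either end of the path, the sum of these bonds' orders is lowest at the transition state, by 0.10 or more against both ends, in 95, neither lowest nor highest by that much in 5, and highest in 0; C8 is one of the 95 with the lowest sum at the transition state. For this passage of the hydroxymethyl group from C1 to C9 the calculation gives a barrier of 78.5 kcal/mol in electronic energy above the minimum at the reactant end of the path at ωB97M-V/def2-TZVP//B3LYP-D3(BJ)/def2-SVP in the gas phase.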